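`C[N+:4](=[CH2:7])[CH2-:5].OC[C:6]#[CH:9]>>C[N:4]1[CH2:7][CH:9]=[C:6](CO)[CH2:5]1`

Bonds to make: C7-C9 forms between a methylene end of the three-atom unit and the alkyne carbon that carries hydrogen, and C5-C6 forms between the opposite methylene end and the alkyne carbon that carries the substituent. No bond breaks. The three-atom unit runs C7, N4, C5. N4 stands in the middle, bears a methyl group and has the formal positive charge. C7 is joined to N4 by a double bond. C5 is joined to N4 by a single bond and has the formal negative charge. The partner is a terminal alkyne with a triple bond between C6 and C9: C9 bears one hydrogen, and C6 bears a hydroxymethyl group. In the same step, C7-N4 drops to a single bond and C9-C6 drops to a double bond. The product has a new five-membered ring through N4, C7, C9, C6 and C5, and its N4 carries no formal charge.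

39 reactions that we have computed ourselves make up a card (the numbers of one class's reactions, counted together) of this reaction's class: each is, as drawn, a 1,3-dipolar cycloaddition of an azomethine ylide to an alkyne; they all pair an azomethine ylide with a terminal alkyne; for each the path counted is the one that bonds the substituted carbon of the alkyne to an unsubstituted carbon end of the dipole; in all they have 7 to 11 non-hydrogen atoms. At ωB97M-V/def2-TZVP//B3LYP-D3(BJ)/def2-SVP in the gas phase, all energies are electronic; a barrier counts from the separated molecules. The barriers on the card centre on a median of -0.1 kcal/mol and, for eight of ten, stay between -2.4 kcal/mol and 1.9 kcal/mol. The card's test on itself: each member is left out in turn and given the median of the others; the mean absolute error is 1.7 kcal/mol, and 69% of the estimates lie within two kcal/mol. The other members' median gives this reaction -0.1 kcal/mol. This reaction's barrier from the calculation itself is -2.4 kcal/mol. Counted from the separated molecules this barrier is negative: the two first bind to a complex, and the saddle point still lies below where they started. This reaction's barrier falls at the lower edge of the span of eight of ten of the card's barriers, within 0.1 kcal/mol of that end. The estimate stands 2.3 kcal/mol too high, which is larger than the 1.7 kcal/mol that the card errs by on the mean. Of the two forming bonds the card counts, in each reaction, the shorter and the longer; at the saddle point, the shorter forming bond (C7-C9 here): between 2.39 Å and 2.53 Å in eight of ten of the card's reactions, 2.51 Å by the card's estimate, 2.56 Å in the calculation; the longer forming bond (C5-C6 here): between 2.51 Å and 2.66 Å in eight of ten of the card's reactions, 2.55 Å by the card's estimate, 2.57 Å in the calculation.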